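The bonds to be made in `C=C[C:7](C(=O)OC)=[N+:6]=[N-:1].c1cc([C:5]#[CH:2])co1>>C=C[C@@:7]1(C(=O)OC)[N:6]=[N:1][CH:2]=[C:5]1c1ccoc1` are C7-C5 and N1-C2. The diazo compound offers its two ends, C7 and N1, and the alkyne offers C5 and C2. C7 carries the vinyl group and the ester group, C5 carries the furan ring, and C2 carries a hydrogen. Closing both new bonds gives a ring of five atoms: C7, N6, N1, C2 and C5. Nothing has to break outright: C7-N6 drops to a single bond, and the triple bond C5-C2 becomes a double bond. As drawn, from left to right, this step is a 1,3-dipolar cycloaddition of a diazo compound to an alkyne.

How high is the saddle point between these structures? Which number stands for that height once a kind of energy and a starting point have been chosen? As a convention, the level is ωB97M-V/def2-TZVP//B3LYP-D3(BJ)/def2-SVP in the gas phase, the energies are given in electronic energy and a barrier is counted from the separated molecules, unless something else is named. The step then has a barrier of 21.4 kcal/mol at ωB97M-V/def2-TZVP//B3LYP-D3(BJ)/def2-SVP in the gas phase, in electronic energy, above the separated molecules. That value is the bottom rung of a ladder of kinds of energy, and the vibrations of the molecules enter on the next rungs. Zero-point energy brings a barrier of 21.9 kcal/mol at ωB97M-V/def2-TZVP//B3LYP-D3(BJ)/def2-SVP in the gas phase, in electronic energy with zero-point energy, above the separated molecules. Enthalpy brings a barrier of 21.6 kcal/mol at ωB97M-V/def2-TZVP//B3LYP-D3(BJ)/def2-SVP in the gas phase, in enthalpy, above the separated molecules. The free energy has a barrier of 34.5 kcal/mol at ωB97M-V/def2-TZVP//B3LYP-D3(BJ)/def2-SVP in the gas phase, in free energy (harmonic, 1 atm), above the separated molecules. With the low modes treated after Grimme, the free energy has a barrier of 35.8 kcal/mol at ωB97M-V/def2-TZVP//B3LYP-D3(BJ)/def2-SVP in the gas phase, in free energy (low modes after Grimme, 1 atm), above the separated molecules. The standard state names the reference at which each species is counted in a free energy, and for a dissolved species that reference is a concentration. On that molar footing, the harmonic free energy has a barrier of 32.6 kcal/mol at ωB97M-V/def2-TZVP//B3LYP-D3(BJ)/def2-SVP in the gas phase, in free energy (harmonic, 1 M), above the separated molecules. The Grimme treatment has a barrier of 33.9 kcal/mol at ωB97M-V/def2-TZVP//B3LYP-D3(BJ)/def2-SVP in the gas phase, in free energy (low modes after Grimme, 1 M), above the separated molecules.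

From where is the barrier counted? The two partners also form a complex, the minimum at the reactant end of the path, and this complex offers a second zero. The electronic energy then comes to a barrier of 28.1 kcal/mol at ωB97M-V/def2-TZVP//B3LYP-D3(BJ)/def2-SVP in the gas phase, in electronic energy, above the complex of the two partners. The free energy comes to a barrier of 29.7 kcal/mol at ωB97M-V/def2-TZVP//B3LYP-D3(BJ)/def2-SVP in the gas phase, in free energy (harmonic, 1 atm), above the complex of the two partners. Counted from the complex of the two partners the barrier in electronic energy at B3LYP-D3(BJ)/def2-SVP in the gas phase is 9.0 kcal/mol higher than counted from the separated molecules. The depth of the complex is no sharp number here: in a double-zeta basis close partners borrow each other's basis functions, and that lowers both the complex and the transition state by a few kcal/mol against the separated molecules.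

Where does the step lead? The path has a reaction energy of -36.4 kcal/mol at ωB97M-V/def2-TZVP//B3LYP-D3(BJ)/def2-SVP in the gas phase, in electronic energy, between the minima at the two ends of the path. The step has a reaction energy of -31.5 kcal/mol at B3LYP-D3(BJ)/def2-SVP in the gas phase, in electronic energy, between the minima at the two ends of the path.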